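`C[C:7](=[O:8])[N-:5][N+:1]#[C:9]c1cccc(C#N)c1`

At the reactant end of the path, before any bond has started to change, there is one open-chain molecule, and O8 and C9 are not yet bonded. The step as drawn is `C[C:7](=[O:8])[N-:5][N+:1]#[C:9]c1cccc(C#N)c1>>C[c:7]1[o:8][c:9](-c2cccc(C#N)c2)[n:1][n:5]1`.

As drawn, from left to right, this step is a ring closure of an N-acyl nitrile imine to a 1,3,4-oxadiazole.

What does the chain carry at its left end? A methyl group sits on C7, the carbonyl carbon, which is double-bonded to O8. C7 is also bonded to N5, so the methyl group and the carbonyl group make up an acetyl group on that nitrogen. N5 bears a formal negative charge.

What comes next along the chain? N5 is bonded to N1, which bears a formal positive charge, and N1 is joined to C9 by a triple bond. The two formal charges cancel, so the molecule as drawn is neutral overall.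

What stands on C9? C9 bears a phenyl ring, and that ring carries a cyano group at the meta position relative to C9. The cyano group holds a second carbon-nitrogen triple bond, and it is drawn the same way on both sides of the reaction.

What does the other end of the path hold? The product `C[c:7]1[n:5][n:1][c:9](-c2cccc(C#N)c2)[o:8]1` has a ring of five atoms: O8, C9, N1, N5 and C7. O8 stands between C7 and C9, and the two nitrogens are neighbours. The methyl group remains on C7, and the substituted phenyl ring remains on C9. The product carries no formal charges.

Which bonds change? One new bond appears: C9-O8 forms and closes the ring. No pair of bonded atoms comes apart. With the ring written in alternating single and double bonds, C7-O8 drops to a single bond and N5-C7 rises to a double bond. C9-N1, a triple bond in the reactant, is a double bond in the product.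

How far a bond has come means the share that it has made of its change in Wiberg bond order between the path's two ends; energies are electronic, at B3LYP-D3(BJ)/def2-SVP, in the gas phase, counted from the minimum at the reactant end of the path. This step's barrier is 5.7 kcal/mol and its reaction energy -34.7 kcal/mol. At the saddle point C9-O8 measures 2.33 Å (bond order 0.21).

The forming bond has come 16% of its way at the saddle point; the 97 steps of its class computed alike show a median of 16%, eight of ten between 15% and 17%: this step lies at that median. Of these steps the half with a reaction energy of -31.8 kcal/mol or under has its saddle points at a median of 16%, the other half at 16%: within a point of each other: in this class the two halves do not part; this step is of the more downhill half. Three classes computed alike, in the order of their median reaction energies, each with that median and with the median of how far the bonds have come at its saddle points: 259 steps of the kind a 1,3-dipolar cycloaddition of an azomethine ylide to an alkene: -43.0 kcal/mol, 27%; this step's own class, 97 steps: -31.8 kcal/mol, 16%; 58 steps of the kind a 1,3-dipolar cycloaddition of a diazo compound to a carbonyl group: -9.7 kcal/mol, 43%. Eight of ten or more of the steps of this step's class keep within one point of its median; allow for as much on a next step of the class. This step's reaction energy is better taken from ωB97M-V/def2-TZVP, which on the same geometries gives -43.9 kcal/mol. At ωB97M-V/def2-TZVP the median reaction energy for this step's class would be about -41 kcal/mol in place of -31.8 kcal/mol. At ωB97M-V/def2-TZVP the median reaction energy for the 1,3-dipolar cycloaddition of an azomethine ylide to an alkene would be about -52 kcal/mol in place of -43.0 kcal/mol.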